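Which carbon of the dipole does the imine carbon end up on, the one with the cyano group or the bare one?

The dipole is `C/[N+:5]([CH2-:3])=[CH:4]\C#N`: N5 carries a methyl group and stands between C3, a methylene end, and C4, which carries the cyano group and one hydrogen. The partner is the imine `COC[N:9]=[CH2:2]`, with a methoxymethyl group on N9 and C2 as its methylene end. Two bonds form on any route, and the two ends of the dipole can meet the two ends of the imine in two ways. With C3 joined to C2 and C4 joined to N9, the product is `COC[N:9]1[CH2:2][CH2:3][N:5](C)[C@@H:4]1C#N` or `COC[N:9]1[CH2:2][CH2:3][N:5](C)[C@H:4]1C#N`. With C4 joined to C2 and C3 joined to N9, the product is `COC[N:9]1[CH2:2][C@H:4](C#N)[N:5](C)[CH2:3]1` or `COC[N:9]1[CH2:2][C@@H:4](C#N)[N:5](C)[CH2:3]1`. The two structures in each pair are mirror images, and any path that gives one gives both. Either way the product is a five-membered ring. In each case C2-N9 and C4-N5 drop to single bonds.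

Each way of joining the atoms comes in two shapes: endo, where the methoxymethyl group on N9 points to the side of N5, and exo, where it points away from N5. That gives four paths, named by shape and by the dipole carbon that meets the imine carbon: endo carbon to unsubstituted carbon, exo carbon to substituted carbon, endo carbon to substituted carbon and exo carbon to unsubstituted carbon. How far have the new bonds come at each transition state? Which path has the smallest barrier, and how evenly do its two bonds grow?

Bonds come up for inspection now. Bond orders are Wiberg bond orders in the IAO basis, at B3LYP-D3(BJ)/def2-SVP. Start with C4-N9 and C3-C2 on the endo shape. C4-N9 has covered 23% of the way to its product bond order at the transition state of the endo carbon to unsubstituted carbon path, and C3-C2 has covered 41% of the way to its product bond order. The two forming bonds have made 32% of their change in bond order on average.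

Now the other way of joining, C4-C2 and C3-N9, on the exo shape. C4-C2 has covered 33% of the way to its product bond order at the transition state of the exo carbon to substituted carbon path, and C3-N9 has covered 27% of the way to its product bond order. The two forming bonds have made 30% of their change in bond order on average.

The same two bonds on the endo shape are the third case. C4-C2 has covered 29% of the way to its product bond order at the transition state of the endo carbon to substituted carbon path, and C3-N9 has covered 30% of the way to its product bond order. The two forming bonds have made 30% of their change in bond order on average.

The fourth case returns to C4-N9 and C3-C2, now on the exo shape. C4-N9 has covered 22% of the way to its product bond order at the transition state of the exo carbon to unsubstituted carbon path, and C3-C2 has covered 37% of the way to its product bond order. The two forming bonds have made 30% of their change in bond order on average.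

Now the barriers. The level is ωB97M-V/def2-TZVP//B3LYP-D3(BJ)/def2-SVP in the gas phase, the energies are given in electronic energy and a barrier is counted from the separated molecules, unless something else is named. In rising order of the barrier in electronic energy above the separated molecules at ωB97M-V/def2-TZVP//B3LYP-D3(BJ)/def2-SVP in the gas phase: the endo carbon to substituted carbon path, -1.5 kcal/mol; the exo carbon to substituted carbon path, -0.4 kcal/mol; the endo carbon to unsubstituted carbon path, 1.5 kcal/mol, and the exo carbon to unsubstituted carbon path, 1.8 kcal/mol, about the same.

Between the two shapes on the substituted carbon, the endo carbon to substituted carbon path is favoured over the exo carbon to substituted carbon path, of the paths computed. In numbers, the barrier in electronic energy above the separated molecules at ωB97M-V/def2-TZVP//B3LYP-D3(BJ)/def2-SVP in the gas phase of the endo carbon to substituted carbon path lies 1.1 kcal/mol below that of the exo carbon to substituted carbon path. Staying with the endo shape and changing the carbon, the barrier in electronic energy above the separated molecules at ωB97M-V/def2-TZVP//B3LYP-D3(BJ)/def2-SVP in the gas phase of the endo carbon to unsubstituted carbon path lies 3.0 kcal/mol above that of the endo carbon to substituted carbon path.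

How evenly do the two new bonds grow across the four transition states? In rising order of the synchronicity at the transition state: the endo carbon to unsubstituted carbon path, 0.72, and the exo carbon to unsubstituted carbon path, 0.74, about the same; the exo carbon to substituted carbon path, 0.89; the endo carbon to substituted carbon path, 0.99. At the transition state of the endo carbon to substituted carbon path, C3-N9 and C4-C2 are about equally far along.

And where on the way from start to product do the saddle points stand? The transition state is early in all four paths.

What about the products themselves? In rising order of the reaction energy in electronic energy between the separate, relaxed molecules of the two sides at ωB97M-V/def2-TZVP//B3LYP-D3(BJ)/def2-SVP in the gas phase: the endo carbon to unsubstituted carbon path, -56.8 kcal/mol, and the exo carbon to unsubstituted carbon path, -56.8 kcal/mol, and the endo carbon to substituted carbon path, -56.6 kcal/mol, and the exo carbon to substituted carbon path, -56.6 kcal/mol, about the same.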